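Could you walk me through what happens when this nitrogen ring meets the alkene, and how high the climb is?

Gladly, and we start from the drawing: `[cH:9]1[cH:5][cH:10][n:7][n:8][cH:3]1.N#CC[CH:11]=[CH2:4]>>N#CC[C@H:11]1[C@@H:3]2[CH:9]=[CH:5][C@@H:10]([N:7]=[N:8]2)[CH2:4]1`. In the ring, C10 sits next to N7 and C3 sits next to N8, with N7 and N8 bonded to each other. On the alkene, C11 carries the cyanomethyl group and C4 is a plain methylene end. Two bonds must form, C10-C4 and C3-C11. In the drawn product C4-C11 drops to a single bond, while N7-N8 and C9-C5 each rise to a double bond. The two nitrogens end up as a bridge between C3 and C10.

As drawn, from left to right, this step is a Diels-Alder reaction of an azine with an alkene or allene.

Now take what a forecaster made of the structures alone. The forecaster reasoned that the electron-poor ring would resist giving up its stable electron system. The alkene was expected to be a modest donor because the cyano group would still withdraw electrons through the methylene. Both points should push the barrier up. The forecaster thought that C4 would carry the larger frontier coefficient and would be the more accessible end. It concluded that C10-C4 would change ahead of C3-C11. The forecaster inferred a single stage and no intermediate from the remote position of the cyano group. The transition state should lie roughly midway between the two ends.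

Let us turn to the calculation and fix the conventions. Unless the sentence names something else, read every energy as electronic energy at B3LYP-D3(BJ)/def2-SVP in the gas phase and every barrier as measured from the complex of the two partners. By bond order is meant the Wiberg bond order in the IAO basis.

Where does the transition state lie? The transition state comes at 54% of the stretch of the path in which the bonds change. Look at C10-C4 and C3-C11 at that saddle point: once 54% of the stretch of the path in which the bonds change lies behind, the electronic energy at B3LYP-D3(BJ)/def2-SVP in the gas phase has come to 31.1 kcal/mol above the complex of the two partners; C10-C4 measures 2.08 Å (bond order 0.45), C3-C11 measures 2.16 Å (0.41). At the transition state, C10-C4 and C3-C11 are about equally far along. The blind forecast that the transition state would be central holds: early or late is judged here by the bond orders: on average the two forming bonds have come 45% of their way at the transition state (early under 40%, late over 60%), which makes it central; the place on the way, in per cent of the stretch, is a second measure.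

Do the two new bonds change in step, or one after the other? C10-C4 has made half of its change by 55% of the stretch of the path in which the bonds change, and C3-C11 has made half of its change by 58% of that stretch. The blind forecast that C10-C4 would change before C3-C11 along the path stays open: the calculation does not settle it.

Regarding the shape of the path, the forecast that the path would run in one stage holds: the path has a single stage.

How high is the climb? The calculation gives a barrier that comes to 31.9 kcal/mol in electronic energy above the complex of the two partners at ωB97M-V/def2-TZVP//B3LYP-D3(BJ)/def2-SVP in the gas phase. Beside it stands a barrier that comes to 31.1 kcal/mol in electronic energy above the complex of the two partners at B3LYP-D3(BJ)/def2-SVP in the gas phase. The blind forecast of 30.0 kcal/mol for the barrier in electronic energy above the complex of the two partners at B3LYP-D3(BJ)/def2-SVP in the gas phase proved 1.1 kcal/mol too low, which counts as a hit.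

Now look again at C10-C4 and C3-C11, this time past the saddle point: once 96% of the stretch of the path in which the bonds change lies behind, the electronic energy at B3LYP-D3(BJ)/def2-SVP in the gas phase has come to 6.4 kcal/mol above the complex of the two partners; C10-C4 measures 1.66 Å (bond order 0.90), C3-C11 measures 1.74 Å (0.86).

The path goes on beyond the point at 96% of that stretch: the energy there is still 7.4 kcal/mol above the minimum at the product end of the path. Last comes a -1.0 kcal/mol reaction energy in electronic energy between the minima at the two ends of the path at B3LYP-D3(BJ)/def2-SVP in the gas phase. With the geometries unchanged, a better level, ωB97M-V/def2-TZVP, gives this step a reaction energy of -7.2 kcal/mol.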